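Let us begin with what the forecaster could see, and what it could not. It had the structures, the bonds that change and the question, which is the view you have now. Here is the reaction as drawn: `CC(C)/[CH:6]=[S+:1]/[O-:4].C[C:2](C)=[CH:3]C(F)F>>CC(C)[C@H:6]1[S:1][O:4][C@H:3](C(F)F)[C:2]1(C)C`. As drawn, from left to right, this step is a 1,3-dipolar cycloaddition of a sulfine (a thiocarbonyl oxide) to an alkene. Partner A is `CC(C)/[CH:6]=[S+:1]/[O-:4]`, which bears S1, O4 and C6, and partner B is `C[C:2](C)=[CH:3]C(F)F`, which bears C2 and C3.

Read the drawing with me before anything else. In partner A, C6 carries an isopropyl group and one hydrogen and is double-bonded to S1. S1 carries the formal positive charge, and O4 on it carries the negative one. In partner B, C2 carries two methyl groups, while C3 carries one hydrogen and the difluoromethyl group. Which bonds must form? Two of them, C6-C2 and O4-C3, and they close a ring of five atoms: C6, S1, O4, C3 and C2. In the drawn product, C2-C3 drops to a single bond, and so does C6-S1. What stayed hidden from the forecaster? Every energy, every length and every bond order of the calculation.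

So how did it reason? The forecaster reasoned that C2 was the electron-poor end of the alkene and C3 the electron-rich one. It expected the nucleophilic oxygen to prefer C2, and it thought the sulfine carbon would prefer C3. The joining drawn here would run against that polarization. It would also have to build the new carbon-carbon bond at a carbon bearing two methyl groups. Both features should raise the barrier counted from the complex of the two partners.

What about the two new bonds? The forecaster expected C6-C2 to stay long at the transition state, because the methyl groups on C2 should push C6 away. It reasoned that O4-C3 should be well on its way, with the negatively charged oxygen leading. The forecaster concluded that one bond under way and one hardly begun would average to a central transition state.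

Now open the calculation, and take the geometry to begin with. The path runs in one stage. The optimised saddle point has C6-C2 measuring 2.22 Å at the transition state. The forecast of 2.50 Å for C6-C2 came out 0.28 Å too long. Turn to the carbon-oxygen contact, and the same structure has O4-C3 measuring 2.10 Å. The forecast of 2.05 Å for O4-C3 came out 0.05 Å too short, which counts as a hit. For a yardstick, take the far end of the path, with C6-C2 measuring 1.56 Å at the product end of the path and O4-C3 measuring 1.41 Å.

Lengths are one measure, and electrons give you another. A word on terms: by bond order is meant the Wiberg bond order in the IAO basis, by charge the IAO charge, at B3LYP-D3(BJ)/def2-SVP. How far have the two new bonds come? The bond order of C6-C2 at the transition state, 0.39, and that of O4-C3, 0.35, are about the same. And the bonds that the partners bring with them? At that same point the structure carries a C6-S1 bond order of 1.29 at the transition state, a C2-C3 bond order of 1.43 and an S1-O4 bond order of 1.12. Back to the new bonds, now as progress along their own scale: C6-C2 has made 40% of its change in bond order, and O4-C3 has made 35% of its change in bond order. On average the two forming bonds stand at 38% of their change in bond order. The blind forecast that the transition state would be central does not hold: the transition state is early.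

What does it cost to reach this structure? What follows is free energy (low modes after Grimme, 1 atm) at ωB97M-V/def2-TZVP on geometries from B3LYP-D3(BJ)/def2-SVP in the gas phase wherever nothing else is named, with each barrier counted from the complex of the two partners. The price of reshaping the two partners comes in here, and the two bills can be set side by side. The electronic distortion energy of partner B at B3LYP-D3(BJ)/def2-SVP in the gas phase, 12.6 kcal/mol, is smaller than that of partner A, 14.5 kcal/mol. What do the partners pay back through their contact with each other? The 14.5 kcal/mol of electronic energy to distort partner A, the 12.6 kcal/mol of electronic energy to distort partner B and the electronic interaction energy of -18.7 kcal/mol between them add up to the barrier of 8.4 kcal/mol in electronic energy above the separated molecules at B3LYP-D3(BJ)/def2-SVP in the gas phase.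

How does the whole step come out, from end to end? The calculation assigns it a -18.2 kcal/mol reaction energy in free energy (low modes after Grimme, 1 atm) between the minima at the two ends of the path at ωB97M-V/def2-TZVP//B3LYP-D3(BJ)/def2-SVP in the gas phase. Then there is the climb itself, and how high is that? The path has a 29.7 kcal/mol barrier in free energy (low modes after Grimme, 1 atm) above the complex of the two partners at ωB97M-V/def2-TZVP//B3LYP-D3(BJ)/def2-SVP in the gas phase. The blind forecast of 27.0 kcal/mol for the barrier in free energy (low modes after Grimme, 1 atm) above the complex of the two partners at ωB97M-V/def2-TZVP//B3LYP-D3(BJ)/def2-SVP in the gas phase came out 2.7 kcal/mol too low.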